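For the step `FC(F)(F)[CH:2]=[CH2:3].C1CCC([C:5](=[O:6])[O:9][OH:8])C1>>FC(F)(F)[C@H:2]1[CH2:3][O:8]1.C1CCC([C:5]([OH:6])=[O:9])C1`, how high is the barrier, how long are the changing bonds at the transition state, and where on the path does the transition state stand?

The forecaster could see the two structures, the bonds that change, the level and the medium; it could see no number of the calculation. The drawing gives the following. C2 bears the trifluoromethyl group and is joined by a double bond to C3, a methylene end. In the other molecule a cyclopentane ring carries C5, which bears the carbonyl oxygen O6 and also O9. O9 is joined to O8, and O8 carries H8. On the right of the arrow O8 is bonded to both C2 and C3, and the former H8 sits on O6. So C3-O8, C2-O8 and H8-O6 form, while O8-H8 and O8-O9 break. C3-C2 drops to a single bond, C5-O6 drops to a single bond, and O9-C5 rises to a double bond.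

As drawn, from left to right, this step is an epoxidation of an alkene by a peracid (the Prilezhaev reaction).

Partner A is `[CH2:3]=[CH:2]C(F)(F)F`, which bears C2 and C3, and partner B is `[O:6]=[C:5]([O:9][OH:8])C1CCCC1`, which bears C5, O6, O8, O9 and H8.

The forecaster reasoned that the trifluoromethyl group on C2 would make the double bond of partner A a poor nucleophile toward the electrophilic oxygen. The forecaster expected the height of the barrier to depend on how readily that double bond would give its pi electrons into the breaking peroxide bond. It reasoned that the loss of freedom when two molecules join should add an entropic penalty to the free energy. The forecaster expected O8 to lean toward the terminal carbon C3 because it judged C3 to be less depleted by the trifluoromethyl group, a premise that is probably mistaken, as that group usually leaves the terminal carbon the poorer in pi electrons. It expected the proton transfer to lag, with H8 still essentially bonded to O8. The forecaster reasoned that so poor a double bond would demand more progress along the reaction coordinate before the peroxide bond committed to breaking. The forecaster concluded that the transition state should stand centrally on the path.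

The level is ωB97M-V/def2-TZVP//B3LYP-D3(BJ)/def2-SVP in the gas phase and the energies are given in free energy (harmonic, 1 M), unless something else is named; a barrier is counted from the separated molecules.

The calculation gives a 39.8 kcal/mol barrier in free energy (harmonic, 1 M) above the separated molecules at ωB97M-V/def2-TZVP//B3LYP-D3(BJ)/def2-SVP in the gas phase. The blind forecast of 29.0 kcal/mol for the barrier in free energy (harmonic, 1 M) above the separated molecules at ωB97M-V/def2-TZVP//B3LYP-D3(BJ)/def2-SVP in the gas phase lies 10.8 kcal/mol under the calculated value. For the whole step there is a reaction energy in free energy (harmonic, 1 M) between the separate, relaxed molecules of the two sides at ωB97M-V/def2-TZVP//B3LYP-D3(BJ)/def2-SVP in the gas phase that comes to -45.5 kcal/mol. The saddle point itself has a single imaginary frequency of 503i cm-1, and the path runs in one stage.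

The geometry of the saddle point comes next. The optimised structure places O8 at C3 with C3-O8 measuring 1.88 Å at the transition state. The forecast of 2.02 Å for C3-O8 is 0.14 Å longer than the calculated value and counts as a hit. At the other carbon, C2-O8 at the transition state, 2.12 Å, is longer than C3-O8, 1.88 Å. In the product the ring closes with C3-O8 measuring 1.44 Å at the product end of the path and C2-O8 measuring 1.42 Å.

Now the bond that holds the proton. Partner B starts with O8-H8 measuring 0.99 Å at the reactant end of the path, and the saddle point has O8-H8 measuring 1.04 Å at the transition state. The forecast of 1.02 Å for O8-H8 is 0.02 Å shorter than the calculated value and counts as a hit. On the receiving side of the proton, O8-H8 at the transition state, 1.04 Å, is shorter than H8-O6, 1.52 Å. H8 ends on O6 with H8-O6 measuring 0.99 Å at the product end of the path. The peroxide link of partner B shows O8-O9 measuring 1.43 Å at the reactant end of the path and then O8-O9 measuring 1.86 Å at the transition state.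

By bond order is meant the Wiberg bond order in the IAO basis, by charge the IAO charge, at B3LYP-D3(BJ)/def2-SVP.

Charge is the next question. Between the two molecules, partner A has given up 0.26 e of charge at the transition state, and partner B has taken up 0.26 e of charge at the transition state. Inside partner B the atom O9 shows O9 with a charge of -0.15 e at the reactant end of the path and then O9 with a charge of -0.34 e at the transition state.

The bonding at the saddle point can be read atom by atom. Around the two carbons of partner A, the bond order of C3-O8 at the transition state, 0.44, is larger than that of C2-O8, 0.32, and the link between them stands at a C3-C2 bond order of 1.45 at the transition state. Around O8, the bond order of O8-O9 at the transition state, 0.50, is smaller than that of O8-H8, 0.66. The carbon C5 of partner B shows an O9-C5 bond order of 1.34 at the transition state and a C5-O6 bond order of 1.54. For the motion over the saddle point, of the stretching of the several forming and breaking bonds in the imaginary mode, C3-O8 makes up 39%, and of the stretching of the several forming and breaking bonds in the imaginary mode, O8-O9 makes up 30%.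

How far has each bond come? On the carbon side, C3-O8 has made 47% of its change in bond order at the transition state, and C2-O8 has made 33% of its change in bond order. On the oxygen side, O8-O9 has made 49% of its change in bond order, and O8-H8 has made 18% of its change in bond order. For the proton's new partner, H8-O6 has made 19% of its change in bond order, and along the path H8-O6 and O8-H8 change together. Along the path O8-O9 changes before O8-H8. On average the several forming and breaking bonds stand at 33% of their change in bond order at the transition state. The blind forecast that the transition state would be central does not hold: the transition state is early.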